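One bond has to be made and one broken in `C[Si](C)(C)C[C:7]1=[CH:3][C@@H:6]([SiH3:1])[CH:2]=[CH:4]1>>C[Si](C)(C)C[C:7]1=[CH:4][C@H:2]([SiH3:1])[CH:6]=[CH:3]1`. Si1-C2 forms. Si1-C6 breaks. The step drawn here, read from left to right, is a [1,5]-sigmatropic shift of a silyl group around a cyclopentadiene ring.

The reactant `C[Si](C)(C)C[C:7]1=[CH:3][C@@H:6]([SiH3:1])[CH:2]=[CH:4]1` is a cyclopentadiene: a five-membered carbon ring whose atoms run C7, C3, C6, C2, C4 and back to C7. Two double bonds are drawn in this ring, one between C7 and C3 and the other between C2 and C4. C6 is the one saturated ring carbon. It carries a hydrogen atom and the silyl group, whose silicon atom Si1 bears three hydrogen atoms. C6 is bonded to C3 and to C2, and each of these two ring carbons bears one hydrogen atom, as does C4. C7 bears no hydrogen atom. It carries a trimethylsilylmethyl group, a methylene carbon joined to a silicon atom with three methyl groups.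

The product `C[Si](C)(C)C[C:7]1=[CH:4][C@H:2]([SiH3:1])[CH:6]=[CH:3]1` has Si1 on C2, which is now the saturated ring carbon and carries the silyl group and its one hydrogen atom. C6 and C2 are bonded to each other in both structures, so the silyl group passes from one ring carbon to its direct neighbour. The double bonds have to shift with it: C6-C3 rises to a double bond, and C4-C7 rises to a double bond. C2-C4 drops to a single bond, and C7-C3 drops to a single bond. All four of these are ring bonds, and the carbon skeleton of the ring stays intact.

The trimethylsilylmethyl group stays on C7 throughout, and none of its bonds changes. In the reactant, C3 stands between C7 and the silyl-bearing C6. In the product, C4 stands between C7 and the silyl-bearing C2. The carbons that lose and gain silicon, C6 and C2, each bear one hydrogen atom at both ends of the step. Read without labels, the two structures differ in the sense of their one stereocentre alone, so they are enantiomers.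

How far a bond has come means the share that it has made of its change in Wiberg bond order between the path's two ends; energies are electronic, at B3LYP-D3(BJ)/def2-SVP, in the gas phase, counted from the minimum at the reactant end of the path. 14.8 kcal/mol is the barrier, 0.0 kcal/mol the reaction energy. The saddle point has Si1-C2 at 2.15 Å (bond order 0.44) and Si1-C6 at 2.15 Å (bond order 0.44). The 152 steps of its class, computed alike, have a median of 51% for how far the two forming and breaking bonds have come at the saddle point, and eight of ten lie between 49% and 54%; here it is 50% on the mean: this step lies at the lower edge of that span. Halved at the median of their reaction energies, +1.4 kcal/mol, these steps show a median of 50% at the saddle points of the half with the lower reaction energies and of 52% in the other half: in this class the bonds have come less far at the saddle points of the steps with the lower reaction energies; this step is of the half with the lower reaction energies. The 87 classes computed alike, cut in three by their median reaction energies: in the most downhill third (-107.9 kcal/mol to -31.5 kcal/mol) the classes' saddle points lie at a median of 27%, in the middle third at 39%, in the third at the uphill end (-9.5 kcal/mol to +39.7 kcal/mol) at 51%; this step's class, at +1.4 kcal/mol, is of the last third; for related steps textbooks know this direction, the more downhill the earlier the saddle point, as the Hammond postulate.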